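Let us begin with what the forecaster could see, and what not. It had the two drawn structures, `C[N:5]1[C@H]2[C@H]3C[C@@H:9]1[C@H:4]32` and `C[N+:5]1=[CH:9]C[C@@H]2[C@H]1[CH-:4]2`, the list of bonds that change, and the level and medium of the calculation. It had no energy, no length and no bond order.

What do the drawings say? C9-C4 breaks. In the product N5 carries a formal positive charge and is drawn with a double bond to C9, while C4 carries a formal negative charge. You can also see that C4 is a member of a three-membered carbon ring on both sides of the arrow. Nothing is added to the molecule and nothing leaves it.

How did the reasoning run from there? The forecaster reasoned that the electron pair of the breaking bond would go to C4. It thought that the lone pair on nitrogen would support the carbon left behind. The forecaster expected the opening of the small fused rings to make the stretch cheaper than in an ordinary carbon-carbon bond. Against that, it reasoned that separated charges with no surroundings to steady them would be costly. The barrier should therefore be large, yet the forecaster judged that it would stay below what a homolysis would ask. The forecaster also expected a strongly uphill step, and it inferred that the transition state would be late. The breaking bond should then be stretched well beyond a bond length but short of full separation.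

Now to the calculation, and you start with geometry. The optimised structures have C9-C4 at 1.58 Å at the reactant end of the path and C9-C4 at 2.28 Å at the transition state. On that distance, the forecast of 2.20 Å for C9-C4 is 0.08 Å shorter than the calculated value and counts as a hit.

How high is the climb? One convention comes in here: what follows is electronic energy at ωB97M-V/def2-TZVP on geometries from B3LYP-D3(BJ)/def2-SVP in the gas phase wherever nothing else is named, with each barrier counted from the minimum at the reactant end of the path. The saddle point stands for a barrier in electronic energy above the minimum at the reactant end of the path at ωB97M-V/def2-TZVP//B3LYP-D3(BJ)/def2-SVP in the gas phase that comes to 39.3 kcal/mol. The blind forecast of 40.0 kcal/mol for the barrier in electronic energy above the minimum at the reactant end of the path at ωB97M-V/def2-TZVP//B3LYP-D3(BJ)/def2-SVP in the gas phase lies 0.7 kcal/mol over the calculated value and counts as a hit.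

What remains is the look of the saddle point. You need one definition for this: by bond order is meant the Wiberg bond order in the IAO basis, by charge the IAO charge, at B3LYP-D3(BJ)/def2-SVP. There you find C9-C4 with a bond order of 0.55 at the transition state and N5-C9 with a bond order of 1.27. Counted as progress, C9-C4 has made 54% of its change in bond order. Where along the path does that put it? The blind forecast that the transition state would be late does not hold: the saddle point is central.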